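`C[S@:4](=[O:2])[S:5][CH2:9]c1ccc(Br)cc1`

A methyl group sits on the sulfinyl sulfur S4 and a para-bromophenyl ring sits on the methylene carbon C9 in the reaction drawn as `C[S@:4](=[O:2])[S:5][CH2:9]c1ccc(Br)cc1>>C[S:4][OH:2].Brc1ccc([CH:9]=[S:5])cc1`. The step drawn here, read from left to right, is a syn elimination of a thiosulfinate over five centres, giving a thiocarbonyl compound and a sulfenic acid. The left side holds one molecule, `C[S@:4](=[O:2])[S:5][CH2:9]c1ccc(Br)cc1`, the thiosulfinate. In it, S4 carries the doubly bonded oxygen O2 and is a stereocentre as drawn, while S5 stands between S4 and C9. Of the two hydrogens on C9, H9 is the one that reacts. The right side holds two molecules. The first, `C[S:4][OH:2]`, is the sulfenic acid, in which O2 bears the former H9 and S4 is singly bonded to O2; the stereocentre drawn at S4 is absent from it. The second, `[S:5]=[CH:9]c1ccc(Br)cc1`, is the thiocarbonyl compound, in which S5 is a terminal atom doubly bonded to C9. One bond is new on the product side: H9-O2 forms. Two bonds are gone: H9-C9 breaks, and S5-S4 breaks. Between the same atoms, S4-O2 drops to a single bond and C9-S5 rises to a double bond. The atoms H9, C9, S5, S4 and O2 make up the ring of five atoms at the transition state. Both reaction energies are differences between the separate, relaxed molecules of the two sides, product side less reactant side; throughout this class one molecule becomes two; the level is B3LYP-D3(BJ)/def2-SVP in the gas phase, for geometries and harmonic frequencies too. The correction of this step is -2.0 kcal/mol: its reaction energy is 12.8 kcal/mol in electronic energy and 10.8 kcal/mol with zero-point energy. The correction is a change in zero-point energy, the energy that every vibration keeps even at absolute zero: two molecules made from one have fewer vibrations together than the one had. Whatever the class, over 8,144 computed steps in which one molecule becomes two, the largest with 24 non-hydrogen atoms, the correction has a median of -3.8 kcal/mol, and four in five lie between -5.0 kcal/mol and -2.4 kcal/mol; without a class to go by, the estimate is the electronic reaction energy less 3.8 kcal/mol, give or take 1.4 kcal/mol. -2.5 kcal/mol is the median correction of 83 counted steps of this one class; four in five of them lie from -2.8 kcal/mol to -2.0 kcal/mol; this step's own correction lies at the upper end of that range. To estimate the reaction energy with zero-point energy of a further step of this class, take 2.5 kcal/mol off its electronic reaction energy and allow 0.5 kcal/mol (how far that range reaches from its median); both margins are on the correction between the two kinds of energy, neither on the level's own error. Here the rule by the count of molecules yields 9.0 kcal/mol and the calculation 10.8 kcal/mol: a gap of 1.8 kcal/mol, outside that rule's margin of 1.4 kcal/mol. The class's rule yields 12.8 kcal/mol less 2.5 kcal/mol, that is 10.3 kcal/mol, and leaves 0.5 kcal/mol to the computed 10.8 kcal/mol: inside the class's margin of 0.5 kcal/mol; here the class's rule comes nearer.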